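Student: The same methyl hydrogen of `CN=C=O` can go to two different atoms; which bonds change in each case, and how high do the two barriers stand?

Begin with what the drawing shows. In the labelled reactant `O=[C:5]=[N:7][CH3:6]` the nitrogen N7 sits in the middle. On one side it carries the methyl carbon C6, which holds H6 and two further hydrogens. On the other side it is double-bonded to C5, and C5 is double-bonded to the oxygen. C6 and C5 are both neighbours of N7 and are not bonded to each other.

The fork lies in where H6 is found in the product. Channel 1 is `O=[C:5]=[N:7][CH3:6]>>O=[C:5]1[NH:7][CH2:6]1`. Here C6-H6 breaks, N7-H6 forms, and C6-C5 forms, so a ring of three atoms closes, made of C5, C6 and N7, with the carbonyl oxygen outside on C5. Channel 2 is `O=[C:5]=[N:7][CH3:6]>>O=[CH:5][N:7]=[CH2:6]`. Here C6-H6 breaks again, C5-H6 forms, and C6-N7 rises to a double bond, while no ring appears in the product. In both channels N7-C5 drops to a single bond, and in both the reacting atoms at the transition state form a ring of four atoms.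

What would one say from the structures alone? A forecaster who saw no numbers reasoned that channel 1 asks for two hard things, the loss of a bond to hydrogen that it mistook for unactivated (the bond is in fact α to the isocyanate nitrogen) and the bending of the cumulated unit into a small ring. It thought that the three-membered product should lie high above the reactant, and that the transition state would share that burden. For channel 2 the forecaster reasoned that a four-centre hydrogen shift would be costly, but that the product would stay open and conjugated. It also thought that C5 could accept a hydride-like hydrogen. The forecaster expected that channel 2 would have the lower barrier, by a clear gap.

Now the two saddle points, one picture each. A word on terms: by bond order is meant the Wiberg bond order in the IAO basis, at B3LYP-D3(BJ)/def2-SVP on the data set's geometries. For channel 1 the calculation gives C6-C5 at 1.54 Å and N7-H6 at 1.31 Å and C6-H6 at 1.23 Å at the transition state of channel 1. On the ring-closing bond: C6-C5 has made 84% of its change in bond order. On the two bonds to the hydrogen: N7-H6 has made 43% of its change in bond order, and C6-H6 has made 47% of its change in bond order. Setting these shares side by side, C6-C5 is further along than N7-H6 at the transition state of channel 1, and C6-H6 and N7-H6 are about equally far along at the transition state of channel 1.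

For channel 2 only the two bonds to H6 need asking about. The calculation finds that C6-H6 at the transition state of channel 2, 1.62 Å, is longer than C5-H6, 1.35 Å. On their shares of change: C5-H6 has made 55% of its change in bond order at the transition state of channel 2, and C6-H6 has made 65% of its change in bond order. For the pair of saddle points, the transition state is central in both channels.

Next the energies, and a convention is needed for them: energies are given in electronic energy at B3LYP-D3/TZVP in the gas phase, unless something else is named, and a barrier is counted from the reactant as the data set optimised it on its own. The energies are the RGD1 data set's own, at B3LYP-D3/TZVP; the set assigned each saddle point to its reaction with a trained classifier and reports no path followed from any of them at a DFT level; bond orders and charges are ours, at B3LYP-D3(BJ)/def2-SVP on the data set's geometries.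

Look at the product sides before the barriers. The calculation finds that the reaction energy in electronic energy at B3LYP-D3/TZVP in the gas phase (between the molecules of the two sides, each as the data set optimised it on its own) on channel 2, 21.7 kcal/mol, is lower than that on channel 1, 38.5 kcal/mol.

Then the barriers themselves. On the two barriers: the blind forecast that channel 2 would have the lower barrier does not hold: the barrier in electronic energy at B3LYP-D3/TZVP in the gas phase (above the reactant as the data set optimised it on its own) on channel 2, 90.7 kcal/mol, is higher than that on channel 1, 83.7 kcal/mol. As the calculation has it, the barrier in electronic energy at B3LYP-D3/TZVP in the gas phase (above the reactant as the data set optimised it on its own) of channel 2 lies 7.0 kcal/mol above that of channel 1. Among the computed channels, channel 1 is favoured over channel 2, of the channels that the data set holds from this reactant. On the size of the gap: the blind forecast of 10.0 kcal/mol for the gap by which channel 2 would lie below the other, both barriers taken in electronic energy at B3LYP-D3/TZVP in the gas phase (above the reactant as the data set optimised it on its own), came out 17.0 kcal/mol too large.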